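In `C[N+:6](C)([CH2:3][CH3:1])[CH-:7]C1CC1>>[CH2:1]=[CH2:3].C[N:6](C)[CH2:7]C1CC1`, H1-C7 forms, while H1-C1 and C3-N6 break. C1-C3 rises to a double bond. As drawn, from left to right, this step is an alpha',beta elimination of a free ammonium ylide over five centres, the ylide carbon taking the beta hydrogen, giving an alkene and a tertiary amine.

Read the left side atom by atom. C7 carries the formal negative charge and the cyclopropyl group. N6 carries the formal positive charge, two methyl groups, C7 and an ethyl group, whose carbons are C3 and C1. H1 stands on C1, the methyl end of that ethyl group. On the right, the alkene holds C1 and C3, and the neutral amine holds N6, C7 and H1. The cyclopropyl group is drawn alike on both sides.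

How high is the saddle point that connects the two sides? Does that height stay put from one kind of energy to the next? From where is it counted? And where does the step lead?

What follows is electronic energy at ωB97M-V/def2-TZVP on geometries from B3LYP-D3(BJ)/def2-SVP in the gas phase wherever nothing else is named, with each barrier counted from the reactant at its lowest located minimum. The passage from ylide to products costs a 14.5 kcal/mol barrier at ωB97M-V/def2-TZVP//B3LYP-D3(BJ)/def2-SVP in the gas phase, in electronic energy, above the reactant at its lowest located minimum.

Zero-point energy is the first term to bring in. With it, the same saddle point stands at a 12.4 kcal/mol barrier at ωB97M-V/def2-TZVP//B3LYP-D3(BJ)/def2-SVP in the gas phase, in electronic energy with zero-point energy, above the reactant at its lowest located minimum.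

Thermal terms come next, and enthalpy places the saddle point at a 12.6 kcal/mol barrier at ωB97M-V/def2-TZVP//B3LYP-D3(BJ)/def2-SVP in the gas phase, in enthalpy, above the reactant at its lowest located minimum. The free-energy count then comes to a 12.3 kcal/mol barrier at ωB97M-V/def2-TZVP//B3LYP-D3(BJ)/def2-SVP in the gas phase, in free energy (harmonic, 1 atm), above the reactant at its lowest located minimum. Next the low modes get their own treatment, which brings a 12.3 kcal/mol barrier at ωB97M-V/def2-TZVP//B3LYP-D3(BJ)/def2-SVP in the gas phase, in free energy (low modes after Grimme, 1 atm), above the reactant at its lowest located minimum.

A standard state is the fixed reference concentration or pressure at which the free energy of a dissolved species is quoted. With the other reference, the harmonic count comes to a 12.3 kcal/mol barrier at ωB97M-V/def2-TZVP//B3LYP-D3(BJ)/def2-SVP in the gas phase, in free energy (harmonic, 1 M), above the reactant at its lowest located minimum. The low-mode treatment at that reference brings a 12.3 kcal/mol barrier at ωB97M-V/def2-TZVP//B3LYP-D3(BJ)/def2-SVP in the gas phase, in free energy (low modes after Grimme, 1 M), above the reactant at its lowest located minimum.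

From where is each of these counted? Every count so far starts from the reactant at its lowest located minimum. The minimum at the reactant end of the path is a starting point of its own, and the step has a 14.5 kcal/mol barrier at ωB97M-V/def2-TZVP//B3LYP-D3(BJ)/def2-SVP in the gas phase, in electronic energy, above the minimum at the reactant end of the path.

Where does the step lead?

The step shows a -41.4 kcal/mol reaction energy at B3LYP-D3(BJ)/def2-SVP in the gas phase, in electronic energy, between the minima at the two ends of the path.

The step has a -38.1 kcal/mol reaction energy at ωB97M-V/def2-TZVP//B3LYP-D3(BJ)/def2-SVP in the gas phase, in electronic energy, between the minima at the two ends of the path.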